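What can anyone know of this step before a calculation is done? The forecaster saw the structures, the bonds that change, the level and the medium. It saw no energy, no distance and no charge. The structures are these: `CC(C)O[C:6](=[CH2:2])[CH2:5][S@@+:4](C)[CH2-:1]>>CC(C)O[C:6]([CH2:2][CH2:1][S:4]C)=[CH2:5]`. The step drawn here, read from left to right, is a [2,3]-sigmatropic rearrangement of an allylic sulfonium or ammonium ylide.

The drawing itself can be read with confidence. S4 carries a formal positive charge and C1, a methylene carbon bound to it, a formal negative one. A methyl group and C5 complete the sulfur. C5 is joined to C6, and C6 carries the isopropoxy group and a double bond to C2. From left to right, C2-C1 forms, C5-S4 breaks, C2-C6 drops to a single bond and C6-C5 rises to a double bond. At the transition state the reacting atoms form a ring of five atoms: C1, S4, C5, C6 and C2.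

Everything beyond that is inference. The forecaster reasoned that C1 bears no stabilising group and would be a strongly nucleophilic centre. It reasoned that such a carbon should keep the barrier down. The forecaster also reasoned that the isopropoxy group on C6 would place electron density on C2. It expected this to make C2 a reluctant partner for the carbanion and to push the barrier up. The forecaster concluded that the cyclic, charge-neutralising character of the step should still restrain the barrier. A charge-separated ylide collapsing to a neutral sulfide was expected to release a great deal of energy. The forecaster argued that this and the reactive ylide carbon should both place the transition state toward the reactant side. It reasoned that little bonding would be needed before the charge separation began to ease. The forecaster pictured C2-C1 as an early approach of the carbanion, with both partial bonds long and similar in length. It reasoned that a soft carbon-sulfur bond would need to stretch only modestly at this point.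

Each of those claims needs a number, and a prior question comes up too. Does this step have a transition state at all? The optimised structure has a single imaginary frequency of 204i cm-1.

How far apart are the two carbons that must bond? The path ends with a C2-C1 distance of 1.53 Å at the product end of the path. Against that end point the optimised structure has a C2-C1 distance of 2.84 Å at the transition state. The forecast of 2.30 Å for C2-C1 proved 0.54 Å too short.

And the bond that has to go? The path opens with a C5-S4 distance of 1.98 Å at the reactant end of the path, and next comes a C5-S4 distance of 2.38 Å at the transition state. The forecast of 2.20 Å for C5-S4 proved 0.18 Å too short.

Distances say nothing yet about cost, and an energy means little until its terms are fixed. The setting, unless another is named: electronic energy, M06-2X/def2-TZVP//B3LYP-D3(BJ)/def2-SVP, the gas phase, with a barrier measured from the minimum at the reactant end of the path. What lies between the two ends of the path? The calculation arrives at a reaction energy that comes to -50.6 kcal/mol between the minima at the two ends of the path, in electronic energy at M06-2X/def2-TZVP//B3LYP-D3(BJ)/def2-SVP in the gas phase.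

How high is the climb on the way there? The step has to pass a barrier of 8.6 kcal/mol above the minimum at the reactant end of the path, in electronic energy at M06-2X/def2-TZVP//B3LYP-D3(BJ)/def2-SVP in the gas phase. The blind forecast of 12.0 kcal/mol for the barrier in electronic energy above the minimum at the reactant end of the path at M06-2X/def2-TZVP//B3LYP-D3(BJ)/def2-SVP in the gas phase proved 3.4 kcal/mol too high.

That leaves the place of the transition state on the path, and distances alone cannot fix it, so a measure of bonding is needed. The bond orders are of Wiberg's kind, in the IAO basis and the charges are IAO charges, at B3LYP-D3(BJ)/def2-SVP. The two bonds in question show a bond order of 0.19 for C2-C1 at the transition state and a bond order of 0.34 for C5-S4. Around them stand a bond order of 1.59 for C2-C6, a bond order of 1.26 for C6-C5 and a bond order of 1.38 for S4-C1.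

What do the charges on the ylide pair do? On the carbon the path opens with a charge of -0.77 e on C1 at the reactant end of the path, and next comes a charge of -0.62 e on C1 at the transition state. On the sulfur the path opens with a charge of 0.72 e on S4 at the reactant end of the path, and next comes a charge of 0.54 e on S4 at the transition state.

Which motion carries the system across the top? In the imaginary mode the two bonds share the work: C2-C1 makes up 70% of the stretching of the two forming and breaking bonds in the imaginary mode, and C5-S4 makes up 30% of the stretching of the two forming and breaking bonds in the imaginary mode.

How far has each bond come? At the transition state, C2-C1 is less advanced than C5-S4. In figures, C2-C1 has made 16% of its change in bond order at the transition state, and C5-S4 has made 48% of its change in bond order. On average the two forming and breaking bonds stand at 32% of their change in bond order. The blind forecast that the transition state would be early holds: the transition state is early.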